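Start at the reactant end of the path, with the two partners as drawn on the left of this scheme: `C[C:7](C)=[N+:4]=[N-:9].Fc1ccc(C[C:1]#[CH:6])cc1>>C[C:7]1(C)[N:4]=[N:9][C:1](Cc2ccc(F)cc2)=[CH:6]1`. On the left sits a chain of three heavy atoms, C7, N4 and N9. C7 carries two methyl groups and is double-bonded to N4; N4 bears a formal plus charge, and N9, at the outer end, a formal minus charge. The second molecule is an alkyne: C6 carries the hydrogen, C1 carries a methylene group, and that methylene group leads to a benzene ring with a fluorine on it.

The step drawn here, read from left to right, is a 1,3-dipolar cycloaddition of a diazo compound to an alkyne.

Read the right-hand side of the scheme and the bookkeeping is plain. Two new bonds form, C7-C6 and N9-C1. C7 is joined to C6, C6 to C1, C1 to N9, N9 to N4 and N4 back to C7, so a ring of five atoms closes. C7 ends up with four single bonds, two to the methyl groups and one each to N4 and C6. C7-N4 drops to a single bond. C6-C1 is a triple bond on the left and a double bond on the right. N4 and N9 are double-bonded on both sides of the scheme, and the formal charges are gone on the right. Both methyl groups stay on C7, and the side chain with the fluorinated ring stays on C1, next to N9.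

The numbers need a footing. Unless the sentence names something else, read every energy as electronic energy at B3LYP-D3(BJ)/def2-SVP in the gas phase and every barrier as measured from the complex of the two partners. By bond order is meant the Wiberg bond order in the IAO basis, by charge the IAO charge.

The atoms to watch are C7 and C6 on one side and N9 and C1 on the other. The point at 3% of the stretch of the path in which the bonds change has an electronic energy at B3LYP-D3(BJ)/def2-SVP in the gas phase of 12.0 kcal/mol above the complex of the two partners, with 2.56 Å for C7-C6 (bond order 0.07), 2.65 Å for N9-C1 (0.05).

Where does the transition state lie? The transition state is reached at 29% of the stretch of the path in which the bonds change. Judged by how far the bond changes have come at the transition state, 24% on average (under 40% early, over 60% late), the transition state is early; the per cent of the stretch says where it lies on the way, which is another measure.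

How high is the barrier? The step has a barrier that comes to 18.0 kcal/mol above the complex of the two partners, in electronic energy at B3LYP-D3(BJ)/def2-SVP in the gas phase. Beside it stands a barrier that comes to 19.1 kcal/mol above the complex of the two partners, in electronic energy at ωB97M-V/def2-TZVP//B3LYP-D3(BJ)/def2-SVP in the gas phase. The path runs in one stage.

What lengths do C7-C6 and N9-C1 reach toward the close of the stretch in which they change? The point at 97% of the stretch of the path in which the bonds change has an electronic energy at B3LYP-D3(BJ)/def2-SVP in the gas phase of 40.4 kcal/mol below the complex of the two partners, with 1.56 Å for C7-C6 (bond order 0.98), 1.59 Å for N9-C1 (0.95).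

The path goes on beyond the point at 97% of that stretch: the energy there is still 8.1 kcal/mol above the minimum at the product end of the path. Over the whole step the calculation gives a reaction energy of -48.5 kcal/mol between the minima at the two ends of the path, in electronic energy at B3LYP-D3(BJ)/def2-SVP in the gas phase.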